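`CC(=O)[C:3]#[N+:8][O-:4].C[C:5]#[C:1]C(F)F`

Acetyl on C3, methyl on C5, difluoromethyl on C1: those are the groups at the reacting atoms in `CC(=O)[C:3]#[N+:8][O-:4].C[C:5]#[C:1]C(F)F>>CC(=O)[c:3]1[n:8][o:4][c:5](C)[c:1]1C(F)F`. As drawn, from left to right, this step is a 1,3-dipolar cycloaddition of a nitrile oxide to an alkyne. On the left stands the nitrile oxide, a chain of three reacting atoms: C3 is triply bonded to N8, which carries the formal plus charge, and N8 is bonded to O4, which carries the formal minus charge. Its partner is an internal alkyne, with a substituent on each carbon of the triple bond C1-C5, and no hydrogen on either of them. The chain ends, C3 and O4, are the atoms that bond to the alkyne carbons. C3-C1 forms between the acetyl-bearing carbon and the difluoromethyl-bearing carbon; O4-C5 forms between the oxygen and the methyl-bearing carbon. These two new bonds close a five-membered isoxazole ring of C3, N8, O4, C5 and C1. C3-N8 and C1-C5 begin as triple bonds and end as ring bonds, and the product carries no formal charges. Both barriers are electronic energies in the gas phase, counted from the complex of the two partners, on geometries from B3LYP-D3(BJ)/def2-SVP. This step's barrier reads 15.9 kcal/mol at B3LYP-D3(BJ)/def2-SVP and 17.6 kcal/mol at ωB97M-V/def2-TZVP, a move by +1.7 kcal/mol. Computed alike, 37 steps of its class show a median move of +2.8 kcal/mol; eight of ten moves range from +1.6 kcal/mol to +4.6 kcal/mol: this step lies inside that span. For a next step computed alike, put the ωB97M-V/def2-TZVP barrier at the B3LYP-D3(BJ)/def2-SVP barrier plus the class's median, allowance 1.8 kcal/mol: for eight of ten or more of the counted steps the allowance was enough. With no median added, this step's two barriers, 15.9 kcal/mol and 17.6 kcal/mol, are 1.7 kcal/mol apart; the median puts the sum at 18.7 kcal/mol, a distance of 1.1 kcal/mol: within the allowance. The 37 steps counted include this step.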